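Look at the board with me and read the reaction as drawn: `c1(F)cc2sncc2cc1N(C)Cc1nc[c:2](s1)[Cl:7].C[S-:8]>>n1c(CN(C)c2c(F)cc3sncc3c2)s[c:2](c1)[S:8]C.[Cl-:7]`. What comes to mind on seeing it? The forecaster thought that a bare thiolate in the gas phase should be a soft, strong nucleophile. It reasoned that this anion should lower the barrier.

As drawn, the step is an attack by an anionic nucleophile at a halogen-bearing aromatic carbon. Cl7 stands on the ring carbon C2, and S8 carries the negative charge. Two bonds change: C2-S8 forms and C2-Cl7 breaks.

How activated is C2? The forecaster judged that attack at C2 would push negative charge onto other ring carbons rather than directly onto the ring nitrogen. It expected this position to be much less activated than one ortho or para to a ring nitrogen. It expected the ring sulfur beside C2 to stabilise adjacent charge somewhat. The forecaster assumed that the aminomethyl substituent and the remote fluorinated ring system would add little. It reasoned that the anion's binding energy must be repaid, and that this would raise the apparent barrier.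

And the bonds themselves? The forecaster pictured a stretched C2-Cl7 at the transition state and a C2-S8 with substantial but incomplete bonding.

Now let us turn to the calculation. A neural network potential named OrbMol v2 gave both energies and geometries. Keep in mind that the zero is the partners' complex, with gas-phase electronic energy.

How high is the climb? You are looking at a 12.6 kcal/mol barrier. The blind guess of 22.0 kcal/mol for the barrier was 9.4 kcal/mol too high. Overall, the step has a -40.3 kcal/mol reaction energy, between the path's two minima, the products staying together as one complex. The barrier is counted from a single conformer and arrangement of the partners, and a lower one may exist.

Next, take the new bond. The computed saddle point shows C2-S8 of length 2.37 Å in the transition structure. The forecast of 2.25 Å for C2-S8 was 0.12 Å too short. For comparison, the computation finds a C2-S8 length of 1.75 Å at the product end of the path.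

What do the electrons say? GFN2-xTB supplied charges and Wiberg bond orders. The saddle point carries a bond order of 0.36 for C2-S8 at the transition state beside a bond order of 0.92 for C2-Cl7. And the charge? The methanethiolate has given up electron density at the saddle point, and the substrate has taken up electron density at the transition state.

Finally, what of the chlorine? The reactant has C2-Cl7 of length 1.71 Å at the start of the path, and the saddle point has C2-Cl7 of length 1.78 Å at the transition state. The guess of 2.10 Å for C2-Cl7 ended up 0.32 Å too long. The potential was built to copy ωB97M-V with def2-TZVPD. To match DFT on steps of this kind, the energy of the saddle point was lowered by three tenths of a kcal/mol.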